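For the step `O=[N+]([O-])c1ccc(-c2cc[n:4][c:2]([N:7]=[N+:1]=[N-:8])c2)cc1>>O=[N+]([O-])c1ccc(-c2cc[n:4]3[n:8][n:1][n:7][c:2]3c2)cc1`, how far along its path does the saddle point lie, and where does that place the step among others of its class?

The one bond to be made is N4-N8, between the ring nitrogen N4 and the terminal nitrogen N8 of the azide group. Nothing has to be broken outright: every pair of atoms bonded in the reactant is still bonded in the product, and N4-N8 is added to them. Further bonds change in character, among them C2-N7, N1-N7 and N1-N8. In the reactant, C2-N7 is drawn as a single bond from the ring carbon to the azide group, and N1-N7 and N1-N8 as double bonds within the azide chain. In the product, all are bonds of a new aromatic ring, in whose Kekulé form C2-N7 is double, N1-N7 is single and N1-N8 is still double.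

As drawn, from left to right, this step is an azide-tetrazole ring closure.

The reactant, `[N-:8]=[N+:1]=[N:7][c:2]1cc(-c2ccc([N+](=O)[O-])cc2)cc[n:4]1`, is a pyridine with two substituents. The azide group sits on C2, the carbon next to the ring nitrogen N4, and is attached through N7. Its chain runs from N7 through N1 to N8, with N1 as the central atom, drawn with a positive formal charge, and N8 as the end atom, drawn with a negative one. N4 carries no group of its own. Its ring neighbours are C2 and a carbon bearing hydrogen. The second substituent is a para-nitrophenyl group on the ring carbon para to N4, two ring bonds away from C2, and its nitro group stands para to the link between the two six-membered rings.

Counting from C2 through N7, N1 and N8 to N4 and back to C2 gives five atoms, so the closure makes a five-membered ring of four nitrogens and one carbon. This ring shares C2 and N4 with the six-membered ring, so the product, `O=[N+]([O-])c1ccc(-c2cc[n:4]3[n:8][n:1][n:7][c:2]3c2)cc1`, is a fused ring system. N4 has two neighbours in the reactant and three in the product: C2, N8 and its ring carbon. N8 goes from one neighbour, N1, to two, N1 and N4. The nitrophenyl group stands on the same ring carbon in both structures, and the nitro group holds the one pair of formal charges drawn in the product.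

At B3LYP-D3(BJ)/def2-SVP in the gas phase: electronic energies, counted from the minimum at the reactant end of the path; a bond's progress is the share made of its change in Wiberg bond order between the path's two ends. This step's barrier is 20.9 kcal/mol and its reaction energy +1.9 kcal/mol. The saddle point has N4-N8 at 1.97 Å (bond order 0.45). The 382 steps of its class, computed alike, have a median of 36% for how far the forming bond has come at the saddle point, and eight of ten lie between 23% and 39%; here it is 37%: this step lies inside that span. Cut in two at their median reaction energy, +0.9 kcal/mol, these steps part so: the half with the lower reaction energies has its saddle points at a median of 25%, the other half at 38%: in this class the bonds have come less far at the saddle points of the steps with the lower reaction energies; this step is of the half with the higher reaction energies. Its class beside two others computed alike, in the order of their median reaction energies; each gives that median and the median of how far the bonds have come at the saddle points: 205 steps of the kind a 1,3-dipolar cycloaddition of a nitrile sulfide to an alkyne: -75.4 kcal/mol, 18%; 174 steps of the kind a 6 pi electrocyclic ring closure: -22.7 kcal/mol, 40%; this step's own class, 382 steps: +0.9 kcal/mol, 36%. Within 13 points of the median of this step's class: there lie eight of ten or more of its steps, and so much a next step of the class has to allow for; less far the lower that next step's reaction energy. On the same geometries the more reliable ωB97M-V/def2-TZVP gives this step a reaction energy of -3.6 kcal/mol. In electronic energy the step is therefore downhill, not uphill. At ωB97M-V/def2-TZVP the median reaction energy for this step's class would be about -5 kcal/mol in place of +0.9 kcal/mol, so over half of the steps counted for it are downhill, not uphill. At ωB97M-V/def2-TZVP the median reaction energy for the 1,3-dipolar cycloaddition of a nitrile sulfide to an alkyne would be about -83 kcal/mol in place of -75.4 kcal/mol.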